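Notes to self, double hydrogen transfer between `[CH3:4][CH3:9]` and `C=[C:6]=[CH2:3]`. At the saddle point the reacting atoms form a ring of six atoms: C4, C9, H9, C6, C3, H4, and back to C4. The labelled reaction is `[CH3:4][CH3:9].C=[C:6]=[CH2:3]>>[CH2:4]=[CH2:9].C=[CH:6][CH3:3]`.

Reading the bookkeeping off the drawn structures. Ethane, `[CH3:4][CH3:9]`, gives away one hydrogen from each of its carbons. C9-H9 breaks and C4-H4 breaks. Allene, `C=[C:6]=[CH2:3]`, takes both hydrogens across one of its two double bonds. H9-C6 forms at the central carbon, and H4-C3 forms at the terminal methylene end. Inside the ethane skeleton C9-C4 rises to a double bond, which leaves `C=C`. On the other side C3-C6 drops to a single bond, which leaves `C=CC`; the second double bond of allene stays outside the ring and is drawn unchanged. So two bonds form, two bonds break, and two bonds change order, all within the same step.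

The saddle point and the minima on both sides were optimised at B3LYP-D3(BJ)/def2-SVP in the gas phase. Every other level below is a single point on those structures.

Questions to keep open while reading on. How high is the barrier at the geometry's own level? What does the dispersion term do to it? What does going to each of the other levels do to it? And how do the two sides of the reaction compare in energy at each level?

Convention before any energy: what follows is electronic energy at B3LYP-D3(BJ)/def2-SVP in the gas phase wherever nothing else is named, with each barrier counted from the separated molecules.

Shifts before absolute values. Starting with the dispersion term, at B3LYP-D3(BJ)/def2-SVP, in electronic energy, the D3(BJ) dispersion term lowers the barrier, counted from the separated molecules, by 4.2 kcal/mol. Next in the list of levels, in electronic energy in the gas phase, the change from B3LYP-D3(BJ)/def2-SVP to M06-2X/def2-TZVP//B3LYP-D3(BJ)/def2-SVP raises the barrier, counted from the separated molecules, by 7.7 kcal/mol. For the remaining level, in electronic energy in the gas phase, the change from B3LYP-D3(BJ)/def2-SVP to ωB97M-V/def2-TZVP//B3LYP-D3(BJ)/def2-SVP raises the barrier, counted from the separated molecules, by 8.3 kcal/mol.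

Now the barriers themselves, same order of levels. The geometry's own level has a barrier in electronic energy above the separated molecules at B3LYP-D3(BJ)/def2-SVP in the gas phase that comes to 43.2 kcal/mol. With the dispersion term left out, the calculation finds a barrier in electronic energy above the separated molecules at B3LYP/def2-SVP//B3LYP-D3(BJ)/def2-SVP in the gas phase that comes to 47.4 kcal/mol. The third entry is a barrier in electronic energy above the separated molecules at M06-2X/def2-TZVP//B3LYP-D3(BJ)/def2-SVP in the gas phase that comes to 51.0 kcal/mol. The fourth entry is a barrier in electronic energy above the separated molecules at ωB97M-V/def2-TZVP//B3LYP-D3(BJ)/def2-SVP in the gas phase that comes to 51.6 kcal/mol.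

Reaction energies get their own paragraph, again in the same order. For the geometry's own level I have a -6.0 kcal/mol reaction energy in electronic energy between the separate, relaxed molecules of the two sides at B3LYP-D3(BJ)/def2-SVP in the gas phase. Then comes a -5.6 kcal/mol reaction energy in electronic energy between the separate, relaxed molecules of the two sides at B3LYP/def2-SVP//B3LYP-D3(BJ)/def2-SVP in the gas phase. After that there is a -6.1 kcal/mol reaction energy in electronic energy between the separate, relaxed molecules of the two sides at M06-2X/def2-TZVP//B3LYP-D3(BJ)/def2-SVP in the gas phase. The final entry is a -6.8 kcal/mol reaction energy in electronic energy between the separate, relaxed molecules of the two sides at ωB97M-V/def2-TZVP//B3LYP-D3(BJ)/def2-SVP in the gas phase.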